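Notes to self on the cycloaddition `[CH:5]#[N+:6][CH2-:2].CC[C:9]#[C:8]C>>CC[C:9]1=[C:8](C)[CH:5]=[N:6][CH2:2]1`. Start at the reactant end, where the two molecules are still intact. The three-atom partner is `[CH:5]#[N+:6][CH2-:2]`: C5 carries one hydrogen and is drawn with a triple bond to N6, N6 bears the formal positive charge, and C2 is the methylene end with the formal negative charge. The other partner is `CC[C:9]#[C:8]C`, an internal alkyne in which C9 carries the ethyl group and C8 the methyl group.

The product is `CC[C:9]1=[C:8](C)[CH:5]=[N:6][CH2:2]1`, a five-membered ring. Reading the two drawings against each other: C5-C8 forms, and C2-C9 forms. The triple bond C8-C9 drops to a double bond. In the ring, C5 is drawn with a double bond to N6, and C2 is a saturated methylene carbon between N6 and C9.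

Questions to carry along the path. Do the two new carbon-carbon bonds change together or one after the other? Where on the path is the top of the energy profile, and how high is it? What do the two forming contacts look like at the start of the bond-changing stretch and again near its middle?

Conventions, so I do not mix things up afterwards: by bond order is meant the Wiberg bond order in the IAO basis. Also, the level is B3LYP-D3(BJ)/def2-SVP in the gas phase and the energies are given in electronic energy, unless something else is named; a barrier is counted from the complex of the two partners.

Now walk the path. The thing to look at near the start is the pair of contacts between the ends of the three-atom partner and the two alkyne carbons. In the calculation, at 4% of the stretch of the path in which the bonds change the electronic energy at B3LYP-D3(BJ)/def2-SVP in the gas phase is 9.7 kcal/mol above the complex of the two partners, with C5-C8 at 2.72 Å (bond order 0.06), C2-C9 at 2.69 Å (0.06).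

Next, where is the top? Along the computed path, the transition state comes at 27% of the stretch of the path in which the bonds change. The climb itself comes out as a 13.6 kcal/mol barrier in electronic energy above the complex of the two partners at B3LYP-D3(BJ)/def2-SVP in the gas phase. A single-point energy on the same geometries yields a 14.9 kcal/mol barrier in electronic energy above the complex of the two partners at ωB97M-V/def2-TZVP//B3LYP-D3(BJ)/def2-SVP in the gas phase.

Beyond the saddle point, keep the eyes on the same two contacts and on their bond orders, and check what the energy is doing relative to the complex. Near the middle, at 49% of the stretch of the path in which the bonds change the electronic energy at B3LYP-D3(BJ)/def2-SVP in the gas phase is 4.9 kcal/mol above the complex of the two partners, with C5-C8 at 2.21 Å (bond order 0.50), C2-C9 at 2.17 Å (0.53).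

That leaves the question of sequence between the methyl-bearing end and the ethyl-bearing end of the alkyne. Following both bond orders through the whole stretch, along the path C2-C9 and C5-C8 change together.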